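`c1cncc(-c2cccc([C:2]3=[CH:9][C:4](=[O:5])[C:8](=[O:1])[O:7]3)c2)c1`

Two carbonyl carbons, C4 and C8, lie side by side in the ring on the left of `c1cncc(-c2cccc([C:2]3=[CH:9][C:4](=[O:5])[C:8](=[O:1])[O:7]3)c2)c1>>c1cncc(-c2cccc([C:2]([CH:9]=[C:4]=[O:5])=[O:7])c2)c1.[C-:8]#[O+:1]`.

As drawn, from left to right, this step is a loss of carbon monoxide from a furan-2,3-dione to an alpha-oxoketene.

What makes up that ring? It has five members: C2, C9, C4, C8 and O7. C4 carries O5 as a ketone oxygen. C8 carries O1 as a carbonyl oxygen and is also bonded to the ring oxygen O7, a lactone link. C2 and C9 share a carbon-carbon double bond, and C9 bears one hydrogen.

What sits on C2? C2 is bonded to O7, to C9 and to a phenyl ring. That phenyl ring carries a pyridine ring meta to C2, joined through the pyridine carbon next but one to the ring nitrogen.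

Which bonds are lost? Two bonds break: O7-C8 and C8-C4. They are the two bonds that tie C8 to the ring. C8 leaves with O1 as carbon monoxide, drawn with a formal negative charge on C8 and a formal positive charge on O1. C8-O1 rises to a triple bond.

What is drawn for the atoms that stay behind? The product on the right is an open chain running from the phenyl ring through C2 and C9 to C4 and O5. C9-C2 drops to a single bond. O7-C2 rises to a double bond, and O7 is the ketone oxygen on C2. C4-C9 rises to a double bond, and C4 is the central carbon of the ketene, bonded to C9 and O5.

The zero of every barrier is the reactant at its lowest located minimum; every structure stays as optimised in the gas phase; a solvent model changes the energy alone; the level is B3LYP-D3(BJ)/def2-SVP throughout, and the kind of energy is electronic.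

For this step a barrier of 31.7 kcal/mol in a conductor-like polarizable continuum model of acetonitrile stands beside one of 32.9 kcal/mol in the SMD (solvation model based on density) continuum model of acetonitrile; that makes a shift of +1.2 kcal/mol.

Taking the 368 counted steps of the class together, the median of the shifts is +1.2 kcal/mol, and +0.9 kcal/mol to +1.5 kcal/mol is the span of eight in ten; this step is one of the counted; it lies within that span.

When a further step of the class is taken up, add 1.2 kcal/mol to its barrier in the conductor-like model of acetonitrile to estimate the one in the SMD model of acetonitrile, in most cases within 0.3 kcal/mol, the farthest that the span runs from its median; such a margin leaves each model's own error aside.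

Put to this step, the rule gives 31.7 kcal/mol plus 1.2 kcal/mol, or 32.9 kcal/mol: to the tenth the barrier computed in the SMD model of acetonitrile; had nothing been added, 1.2 kcal/mol would lie between the two.

How often such an estimate holds was counted on some computed cases of the class; for further cases it may hold less often.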